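A: The forecaster reasoned that the four reacting atoms would have to close a small ring at the saddle point. It thought that such an arrangement should give poor overlap for the nitrogen lone pair reaching toward the carboxyl carbon.

B: Let me put the structures down before we go on. The reactant is `C[C:4](C)([NH2:8])[C@@H:9](N)[C:1](=O)O`, and the products are `C[C:4](C)=[CH:9]N` and `O=[C:1](O)[NH2:8]`. Between the pictures C1-N8 forms, C9-C1 breaks and C4-N8 breaks, and C4-C9 rises to a double bond. What did the forecaster make of the barrier?

A: The forecaster argued that no proton transfer would assist and that no surroundings would steady a polarised saddle point. It expected the two methyl groups on C4 to help as the nitrogen leaves, and it expected the second amino group on C9 to feed the new double bond. The forecaster judged that neither effect would change the barrier greatly.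

B: And the geometry?

A: The forecaster reasoned that attack on a carbonyl carbon should be incomplete at the saddle point, so the new bond to nitrogen should be stretched beyond a normal single bond. It expected the old bond from C4 to nitrogen to be stretched as well. The forecaster pictured both changes at a comparable stage, and it concluded that the transition state would be central.

B: Then to the calculation.

The energies are electronic energies at B3LYP-D3/TZVP in the gas phase, each side as the set optimised it, each molecule on its own: the energies and the saddle point come from the RGD1 data set, which assigned the saddle point to this reaction with a trained classifier and reports no path followed from it at a DFT level. Ours are the bond orders (Wiberg, IAO basis) and the IAO charges, at B3LYP-D3(BJ)/def2-SVP on the set's geometries.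

A: The reacting atoms C1, N8, C4 and C9 form a ring of four atoms at the saddle point. In that ring the optimised structure has C1-N8 at 1.51 Å at the transition state. On this distance: the forecast of 1.90 Å for C1-N8 is 0.39 Å longer than the calculated value.

B: What does the bond order say for the same contact?

A: The analysis assigns a C1-N8 bond order of 0.85.

B: Now the bond that nitrogen gives up.

A: The geometry shows C4-N8 at 2.15 Å. The forecast of 2.00 Å for C4-N8 is 0.15 Å shorter than the calculated value and counts as a hit. Its companion number is a C4-N8 bond order of 0.31.

B: That leaves the carbon-carbon bond to the carboxyl group, and the one between C4 and C9.

A: The saddle point has C9-C1 at 1.79 Å, with a C9-C1 bond order of 0.59. Next to it stands a C4-C9 bond order of 1.18.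

B: How do the two breaking bonds compare?

A: The bond order of C9-C1 at the transition state, 0.59, is larger than that of C4-N8, 0.31.

B: And as shares of each bond's change?

A: For the bonds to nitrogen, C1-N8 stands at 72% of its change in bond order at the transition state, and C4-N8 stands at 69% of its change in bond order. For the carbon-carbon bond, C9-C1 stands at 37% of its change in bond order. C1-N8 and C4-N8 are about equally far along at the transition state, and C4-N8 is further along than C9-C1 at the transition state.

B: What is the mean?

A: On average the three forming and breaking bonds stand at 59% of their change in bond order at the transition state. As to where that places the saddle point: the blind forecast that the transition state would be central holds: this is a central transition state.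

B: Energies, then. How do the two sides stand?

A: The data set yields a 12.4 kcal/mol reaction energy. For the way back it has a reverse barrier above the separate products that comes to 44.0 kcal/mol.

B: And forward?

A: The forward climb is a barrier above the reactant that comes to 56.5 kcal/mol. Set against that number, the blind forecast of 50.0 kcal/mol for the barrier lies 6.5 kcal/mol under the calculated value.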